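The bonds to be made and broken are read from the labelled reaction `CC(C)[N:9]=[N+:3]=[N-:8].COC(=O)[C:5]#[N:7]>>COC(=O)[c:5]1[n:9](C(C)C)[n:3][n:8][n:7]1`. As drawn, from left to right, this step is a 1,3-dipolar cycloaddition of an organic azide to a cyano group. Two bonds are new on the product side: N9-C5 and N8-N7. No pair of bonded atoms comes apart; what is gone is the triple bond between C5 and N7. On the left stand two neutral molecules. The azide `CC(C)[N:9]=[N+:3]=[N-:8]` is a chain of three nitrogens, N9, N3 and N8; N3 carries a formal positive charge, N8 a formal negative charge, and N9 is bonded to the central carbon of an isopropyl group. The partner `COC(=O)[C:5]#[N:7]` is methyl cyanoformate: the cyano carbon C5 is bonded to the carbonyl carbon of a methyl ester, and N7 is the terminal nitrogen. On the right stands one molecule, `COC(=O)[c:5]1[n:7][n:8][n:3][n:9]1C(C)C`, a tetrazole: a five-membered ring of one carbon and four nitrogens, in the order C5, N9, N3, N8, N7, with no formal charge on any atom. In the ring, N9 and C5 are the two atoms that bear substituents. The two levels differ in how the energy is computed, not in the structures: the geometries are those of B3LYP-D3(BJ)/def2-SVP; the comparison is of electronic energies in the gas phase; reaction energies are differences between the separate, relaxed molecules of the two sides. The reaction energy of this step is -33.8 kcal/mol at B3LYP/def2-SVP, -39.8 kcal/mol at B3LYP-D3(BJ)/def2-SVP; that is a shift of -6.0 kcal/mol. For this class (31 counted steps), the median shift is -6.8 kcal/mol and eight of ten fall between -8.5 kcal/mol and -5.7 kcal/mol; among those counted, this step lies inside that span. As to a further step of the class, the estimate of the reaction energy at B3LYP-D3(BJ)/def2-SVP is the value at B3LYP/def2-SVP less 6.8 kcal/mol; 1.7 kcal/mol is the margin (how far that span reaches from its median); that margin is on the change of level alone. This step by the rule: -33.8 kcal/mol less 6.8 kcal/mol comes to -40.6 kcal/mol; at B3LYP-D3(BJ)/def2-SVP the calculation gives -39.8 kcal/mol, 0.8 kcal/mol away, inside the margin; without the median shift the two values lie 6.0 kcal/mol apart.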